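Let us start with what the forecaster has on the board and what is hidden from it. It sees the open chain `[H]/N=[C:4](\N/[C:1](N)=[C:9](/C)O)[O:8]C` and the product `[H]/N=[C:4]1\N[C@:1]1(N)[C@:9](C)(O)[O:8]C`, it is told which bonds change, and it knows the method and the medium. It sees no energy, no length and no bond order from the calculation.

We read the drawing ourselves. C4 carries the imine nitrogen, the methoxy oxygen O8 and a bridging nitrogen that leads on to C1. C1 bears an amino group and is doubly bonded to C9, which holds a methyl and a hydroxyl group. In the product C4-C1 forms, so a three-membered ring of C4, the bridging nitrogen and C1 closes. C4-O8 breaks and C9-O8 forms, so the methoxy group ends up on C9. C1-C9 drops to a single bond. The reacting atoms C4, C1, C9 and O8 make a ring of four atoms at the saddle point.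

Now the reasoning from the structures alone. The forecaster reasoned that the reactant profits from conjugation of the amino group with the double bond and the imidate unit, and that all of this would be gone in the product. It expected the small ring to cost energy as well, so the product should lie well above the reactant. The forecaster argued that the methoxy group would have to travel across a four-centre arrangement while C1 is pyramidalised, and it expected a very high barrier from that. Since the product was thought to be the less stable end, the forecaster concluded that the transition state should be late. It therefore expected a carbon-carbon contact already rather short and a leaving carbon-oxygen bond stretched well beyond a normal single bond.

We turn to the computed geometry and take the new carbon-carbon bond. The optimised saddle point has C4-C1 at 1.58 Å at the transition state, against C4-C1 at 1.46 Å at the product end of the path. The blind forecast of 1.90 Å for C4-C1 at the transition state came out 0.32 Å too long. Next we ask about the bond that the methoxy group gives up. It starts as C4-O8 at 1.36 Å at the reactant end of the path and the saddle point shows C4-O8 at 1.66 Å at the transition state. On that distance, the forecast of 2.00 Å for C4-O8 came out 0.34 Å too long. The oxygen has a second partner, and there C4-O8 at the transition state, 1.66 Å, is shorter than C9-O8, 1.93 Å.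

How far has each bond come? A word on definitions: bond orders are Wiberg bond orders in the IAO basis and charges are IAO charges, at B3LYP-D3(BJ)/def2-SVP. By this count C4-C1 stands at 73% of its change in bond order at the transition state, while C4-O8 stands at 46% of its change in bond order. For the incoming oxygen, C9-O8 stands at 41% of its change in bond order. On average the three forming and breaking bonds stand at 53% of their change in bond order. As for the place of the saddle point on the path, the blind forecast that the transition state would be late does not hold: the transition state is central.

That leaves the height. For the convention, what follows is electronic energy at ωB97M-V/def2-TZVP on geometries from B3LYP-D3(BJ)/def2-SVP in the gas phase wherever nothing else is named, with each barrier counted from the minimum at the reactant end of the path. Between the two ends we find a reaction energy in electronic energy between the minima at the two ends of the path at ωB97M-V/def2-TZVP//B3LYP-D3(BJ)/def2-SVP in the gas phase that comes to 19.4 kcal/mol. For the climb the calculation yields a barrier in electronic energy above the minimum at the reactant end of the path at ωB97M-V/def2-TZVP//B3LYP-D3(BJ)/def2-SVP in the gas phase that comes to 77.9 kcal/mol. The blind forecast of 55.0 kcal/mol for the barrier in electronic energy above the minimum at the reactant end of the path at ωB97M-V/def2-TZVP//B3LYP-D3(BJ)/def2-SVP in the gas phase came out 22.9 kcal/mol too low.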